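`COC(=O)[C@@H]1[C@@H](Cl)[C@H:9]2[C:4](=O)[O:2][C@@H:6]1[CH:1]=[CH:7]2`

Let us start with what sits around the reacting atoms. C9 is a bridgehead that carries the carbonyl carbon C4 of a ring ester, and its carbon neighbour on the saturated bridge bears the chlorine. C6 is the other bridgehead: it carries the ring oxygen O2, and its neighbour on the saturated bridge bears the methyl ester group. A double bond between C1 and C7 links the two bridgeheads, with C7 on C9 and C1 on C6.

On the board we write `COC(=O)[C@@H]1[C@@H](Cl)[C@H:9]2[C:4](=O)[O:2][C@@H:6]1[CH:1]=[CH:7]2>>O=[C:4]=[O:2].COC(=O)[C@@H]1[C@@H](Cl)[CH:9]=[CH:7][CH:1]=[CH:6]1`.

Two bonds break, C9-C4 and C6-O2, and the C4 and O2 unit leaves as carbon dioxide. O2-C4 rises to a double bond. C9-C7 and C1-C6 each rise to a double bond, and C7-C1 drops to a single bond. What stays behind is a six-membered carbon ring with two double bonds, and the chlorine and the ester group on adjacent carbons.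

As drawn, from left to right, this step is a retro-Diels-Alder loss of carbon dioxide from the bicyclic adduct of a 2-pyrone and an alkene.

The saddle point and the minima on both sides were optimised at B3LYP-D3(BJ)/def2-SVP, and every other level is a single point on those geometries. How high is the barrier? How far does that number differ from level to level? And what happens to the reaction energy?

Before any number, our convention: unless the sentence names something else, read every energy as electronic energy at B3LYP-D3(BJ)/def2-SVP in the gas phase and every barrier as measured from the reactant at its lowest located minimum.

We begin with the shifts, and with a change of basis set alone. Set against B3LYP-D3(BJ)/def2-SVP, B3LYP-D3(BJ)/6-31G(d)//B3LYP-D3(BJ)/def2-SVP moves the barrier, counted from the reactant at its lowest located minimum, by 0.6 kcal/mol: the two values count as about the same; both barriers are in electronic energy in the gas phase. Now we change the functional and keep that basis set. Set against B3LYP-D3(BJ)/def2-SVP, M06-2X/6-31G(d)//B3LYP-D3(BJ)/def2-SVP raises the barrier, counted from the reactant at its lowest located minimum, by 9.5 kcal/mol; both barriers are in electronic energy in the gas phase. Next we keep that functional and change the basis set. Set against B3LYP-D3(BJ)/def2-SVP, M06-2X/def2-TZVP//B3LYP-D3(BJ)/def2-SVP raises the barrier, counted from the reactant at its lowest located minimum, by 7.6 kcal/mol; both barriers are in electronic energy in the gas phase. Finally, we take a third functional, back on the basis set of the geometries. Set against B3LYP-D3(BJ)/def2-SVP, ωB97X-D/def2-SVP//B3LYP-D3(BJ)/def2-SVP raises the barrier, counted from the reactant at its lowest located minimum, by 7.4 kcal/mol; both barriers are in electronic energy in the gas phase.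

Now we write up the barriers themselves. With the saddle point and the minima on both sides kept as optimised at B3LYP-D3(BJ)/def2-SVP, the barrier in electronic energy above the reactant at its lowest located minimum in the gas phase comes to 32.4 kcal/mol at B3LYP-D3(BJ)/def2-SVP, 31.8 kcal/mol at B3LYP-D3(BJ)/6-31G(d), 41.9 kcal/mol at M06-2X/6-31G(d), 40.0 kcal/mol at M06-2X/def2-TZVP and 39.8 kcal/mol at ωB97X-D/def2-SVP.

That leaves the two ends of the equation, with the bicyclic reactant on one side and the two separate products on the other. At the level of the geometries, we find a reaction energy of -4.7 kcal/mol in electronic energy between the separate, relaxed molecules of the two sides at B3LYP-D3(BJ)/def2-SVP in the gas phase. The change of basis set gives a reaction energy of -3.9 kcal/mol in electronic energy between the separate, relaxed molecules of the two sides at B3LYP-D3(BJ)/6-31G(d)//B3LYP-D3(BJ)/def2-SVP in the gas phase, and the second functional on that basis set gives a reaction energy of 1.6 kcal/mol in electronic energy between the separate, relaxed molecules of the two sides at M06-2X/6-31G(d)//B3LYP-D3(BJ)/def2-SVP in the gas phase. The series closes with a reaction energy of -4.7 kcal/mol in electronic energy between the separate, relaxed molecules of the two sides at M06-2X/def2-TZVP//B3LYP-D3(BJ)/def2-SVP in the gas phase and a reaction energy of -1.3 kcal/mol in electronic energy between the separate, relaxed molecules of the two sides at ωB97X-D/def2-SVP//B3LYP-D3(BJ)/def2-SVP in the gas phase.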